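Student: What happens in this step, bond by bond: `Cl[B-:2](Cl)([CH2:3][CH:1]=[CH2:7])[N+:5](C1OCCO1)=[CH2:4]>>Cl[B:2](Cl)[N:5](C1OCCO1)[CH2:4][CH2:7][CH:1]=[CH2:3]`?

Tutor: Let us start with the left-hand structure as drawn. B2 carries two chlorines and a formal negative charge, and it is bonded to N5 and to C3. C3 is the methylene end of an allyl group, whose double bond lies between C1 and C7. N5 carries a formal positive charge and a five-membered ring with two oxygens, and it is doubly bonded to the methylene carbon C4. Now compare the right-hand structure, which has no formal charges. C7-C4 forms and C3-B2 breaks. C1-C3 rises to a double bond, C7-C1 drops to a single bond, and N5-C4 drops to a single bond.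

As drawn, from left to right, this step is a transfer of the allyl group from boron to the imine carbon within the adduct of an allylborane with an imine, over a ring of six, giving an aminoborane. Going round B2, C3, C1, C7, C4 and N5, the reacting atoms form a ring of six atoms, and at the transition state this ring is a chair.

How long are the two key bonds at that point? The optimised saddle point has lengths of 2.07 Å for C7-C4 and 1.76 Å for C3-B2 at the transition state. Set beside these are a C7-C4 distance of 1.54 Å at the product end of the path and a C3-B2 distance of 1.64 Å at the reactant end of the path.

How far has each bond travelled? Here, by bond order is meant the Wiberg bond order in the IAO basis, by charge the IAO charge, at B3LYP-D3(BJ)/def2-SVP. C7-C4 has covered 42% of the way to its product bond order at the transition state, and C3-B2 has covered 22% of the way to its product bond order. Does one bond keep pace with the other? Along the path C3-B2 lags behind C7-C4.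

And what of nitrogen, bonded to both C4 and B2? The saddle point has an N5-C4 bond order of 1.38 at the transition state and a B2-N5 bond order of 0.90.

Where does this point lie between the two ends? This is an early transition state, and the path has a single stage.

That leaves the energies, so we need the convention for them: the level is B3LYP-D3(BJ)/def2-TZVP//B3LYP-D3(BJ)/def2-SVP in the gas phase, the energies are given in enthalpy and a barrier is counted from the minimum at the reactant end of the path, unless something else is named. How high is the climb? The calculation gives a barrier that comes to 4.9 kcal/mol in enthalpy above the minimum at the reactant end of the path at B3LYP-D3(BJ)/def2-TZVP//B3LYP-D3(BJ)/def2-SVP in the gas phase. And where does the step end? It ends with a -21.0 kcal/mol reaction energy in enthalpy between the minima at the two ends of the path at B3LYP-D3(BJ)/def2-TZVP//B3LYP-D3(BJ)/def2-SVP in the gas phase.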